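`O=[N+]([O-])c1ccc[c:4]([S@+:5]([CH2-:2])[CH2:8][CH3:7])c1`

Is it H7-C2 that has to be made, and H7-C7 and C8-S5 that have to be broken, in `O=[N+]([O-])c1ccc[c:4]([S@+:5]([CH2-:2])[CH2:8][CH3:7])c1>>O=[N+]([O-])c1ccc[c:4]([S:5][CH3:2])c1.[CH2:8]=[CH2:7]`?

The step drawn here, read from left to right, is an alpha',beta elimination of a free sulfonium ylide over five centres, the ylide carbon taking the beta hydrogen, giving an alkene and a sulfide.

Yes: H7-C2 is the one new bond on the product side, and H7-C7 and C8-S5 are the two bonds lost. On the left stands a single molecule, `[CH2-:2][S@+:5]([CH2:8][CH3:7])[c:4]1cccc([N+](=O)[O-])c1`. Its S5 bears a formal positive charge and has three carbon partners: C2, C4 and C8. C2 is a methylene end with a formal negative charge, and it is the ylide carbon. C8 is the methylene of an ethyl group, and C7 is the methyl end of that group, with H7 among its three hydrogens. C4 belongs to a benzene ring that has a nitro group meta to it. S5 is drawn with a defined configuration. On the right stand two molecules. One is the sulfide, `[CH3:2][S:5][c:4]1cccc([N+](=O)[O-])c1`, in which a neutral S5 has two carbon partners, C2 and C4. C2 carries three hydrogens there, H7 having passed to it from C7. The other is ethene, `[CH2:8]=[CH2:7]`, made of C7 and C8, and C7-C8 rises to a double bond.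

All energies are electronic energies in the gas phase; reaction energies are differences between the separate, relaxed molecules of the two sides; both levels are run on one set of geometries, from B3LYP-D3(BJ)/def2-SVP. For this step the calculation gives a reaction energy of -36.1 kcal/mol at B3LYP/def2-SVP and of -30.5 kcal/mol at B3LYP-D3(BJ)/def2-SVP: the reaction energy shifts by +5.6 kcal/mol. Among the 62 steps counted for this class, the same change of level shifts the reaction energy by +7.5 kcal/mol in the median, by +5.4 kcal/mol to +10.6 kcal/mol in eight of ten; this step, not one of those counted, lies inside that span. With a further step of this class in hand, the estimate of the reaction energy at B3LYP-D3(BJ)/def2-SVP is the value at B3LYP/def2-SVP plus 7.5 kcal/mol, with a margin of 3.1 kcal/mol, that span's farthest reach from its median; it is the shift's spread that the margin measures: how near either level comes to the true value is another matter. This step by the rule: -36.1 kcal/mol plus 7.5 kcal/mol comes to -28.6 kcal/mol; the calculation at B3LYP-D3(BJ)/def2-SVP has -30.5 kcal/mol, a gap of 1.9 kcal/mol, inside the margin; the rule aside, 5.6 kcal/mol separates the value at B3LYP/def2-SVP from the value at B3LYP-D3(BJ)/def2-SVP.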